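In `[CH2:1]=[N+:7]=[N-:3].O=S(=O)(c1ccc(Cl)cc1)[C:2]#[N:8]>>O=S(=O)(c1ccc(Cl)cc1)[C:2]1=[N:8][N:3]=[N:7][CH2:1]1`, two bonds have to be made, C1-C2 and N3-N8, and none breaks as drawn.

The step drawn here, read from left to right, is a 1,3-dipolar cycloaddition of a diazo compound to a nitrile.

What is the diazo compound? It is diazomethane, `[CH2:1]=[N+:7]=[N-:3]`. Its chain has three atoms: C1, then N7, then N3. C1 carries two hydrogens and is drawn with a double bond to N7. N7 is the central atom and has a formal positive charge. N3 stands at the end of the chain, has a formal negative charge and is drawn with a double bond to N7. The two ends of this chain, C1 and N3, are the atoms that take up new partners.

What is the nitrile? It is `[N:8]#[C:2]S(=O)(=O)c1ccc(Cl)cc1`, a sulfonyl cyanide. C2 and N8 are joined by a triple bond. C2 has no hydrogen; its other neighbour is the sulfur of a sulfonyl group. That sulfur carries two oxygens and a benzene ring, and the ring bears a chlorine para to the sulfur. N8 stands at the end of the molecule and has no further substituent.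

Which atom meets which? C1 binds to C2, the carbon with the sulfonyl group. N3 binds to N8, the nitrile nitrogen. Carbon thus meets carbon at one end of the new link and nitrogen meets nitrogen at the other.

What happens to the bonds already there? C1-N7 drops to a single bond. C2-N8 drops to a double bond. N7-N3 is drawn as a double bond in the diazo compound and again in the product, and the formal charges on N7 and N3 are gone from the product as drawn.

What does the product look like? It is `O=S(=O)([C:2]1=[N:8][N:3]=[N:7][CH2:1]1)c1ccc(Cl)cc1`, with a closed ring that runs through C2, N8, N3, N7 and C1. C1 keeps its two hydrogens and is now a ring methylene between N7 and C2. C2 keeps the sulfonyl group with its chlorinated benzene ring.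

What shape do the reacting atoms take on the way? At the saddle point they form a ring of five atoms.

Energies are electronic, at B3LYP-D3(BJ)/def2-SVP in the gas phase, counted from the complex of the two partners; how far a bond has come means the share made of its change in Wiberg bond order between the path's two ends. The barrier comes to 7.1 kcal/mol, the reaction energy to -15.6 kcal/mol. At the saddle point C1-C2 measures 1.98 Å (bond order 0.42) and N3-N8 measures 2.59 Å (bond order 0.18).

On the mean the two forming bonds have come 29% of their way at the saddle point; the 57 steps of its class computed alike show a median of 33%, eight of ten between 28% and 37%: this step lies at the lower edge of that span, within a point of its end. Up to a reaction energy of -9.7 kcal/mol, their median, these steps make up the more downhill half, with saddle points at a median of 31%; the other half at 36%: in this class the bonds have come less far at the saddle points of the more downhill steps; this step is of the more downhill half. Taken class by class, 159 classes computed alike: the classes' saddle points lie at a median of 26% in the third with the most downhill median reaction energies (-108.0 kcal/mol to -34.6 kcal/mol), 39% in the middle third, 51% in the third at the uphill end (-9.5 kcal/mol to +38.3 kcal/mol); this step's class, at -9.7 kcal/mol, belongs to the middle third; for related steps textbooks know this direction, the more downhill the earlier the saddle point, as the Hammond postulate.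

Over the steps of this step's class the bond in C1-C2's place is the further along at the saddle point in 56 of every 100, the one in N3-N8's place in 0; in 44 the two are level or no call can be made; in this step C1-C2 is the further along. Within 5 points of the median of this step's class: there lie eight of ten or more of its steps, and so much a next step of the class has to allow for; less far the more downhill that next step is.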